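`COC(=O)C[C:3]1=[CH:9][CH2:5]N(C)[CH2:7]1`

Both reacting carbons, C5 and C7, are ring methylene carbons bonded to one tertiary nitrogen, which also carries a methyl group, as drawn in `COC(=O)C[C:3]1=[CH:9][CH2:5]N(C)[CH2:7]1>>COC(=O)C[c:3]1[cH:9][cH:5]n(C)[cH:7]1.[H][H]`. As drawn, from left to right, this step is a loss of dihydrogen from a five-membered ring (a 1,4-elimination across the ring). The reactant `COC(=O)C[C:3]1=[CH:9][CH2:5]N(C)[CH2:7]1` has a five-membered ring of that nitrogen and four carbons, and the ring holds one double bond, between C3 and C9. C3 is bonded to C7 and carries the side chain, a methylene group leading to a methyl ester. C9 bears one hydrogen and is bonded to C5. Each of C5 and C7 bears two hydrogens, of which H5 sits on C5 and H7 on C7. The bonds H5-C5 and C7-H7 break, and the new bond H5-H7 forms. C9-C3 drops to a single bond, while C5-C9 and C3-C7 each rise to a double bond. The ring of `COC(=O)C[c:3]1[cH:9][cH:5]n(C)[cH:7]1` is a pyrrole, in which C5 and C7 each bear one hydrogen, and the two departing hydrogens leave as dihydrogen, `[H][H]`. The geometries come from B3LYP-D3(BJ)/def2-SVP; the barriers, electronic energies in the gas phase, count from the reactant at its lowest located minimum. Between M06-2X/def2-TZVP and ωB97M-V/def2-TZVP this step's barrier moves by -0.9 kcal/mol: from 48.8 kcal/mol to 47.9 kcal/mol. The class's own record, 266 steps computed alike: a median move of -1.1 kcal/mol, eight of ten from -1.7 kcal/mol to -0.9 kcal/mol: this step lies at the upper edge of that span. Take the barrier at M06-2X/def2-TZVP of a next step computed alike and add the median of its class; the barrier at ωB97M-V/def2-TZVP should lie within 0.6 kcal/mol of that: eight of ten or more of the counted steps lay inside. With no median added, this step's two barriers, 48.8 kcal/mol and 47.9 kcal/mol, are 0.9 kcal/mol apart; the sum with the median, 47.7 kcal/mol, is 0.2 kcal/mol off, within the allowance. This step is one of the 266 steps counted.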